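The forecaster thought first of the cyano group on the aryl ring, which should pull electron density out of the azide. The step in question is drawn as `N#Cc1ccc([N:9]=[N+:4]=[N-:5])cc1.C1CC1[C:1]#[CH:3]>>N#Cc1ccc(-[n:9]2[n:4][n:5][c:1](C3CC3)[cH:3]2)cc1`. The step drawn here, read from left to right, is a 1,3-dipolar cycloaddition of an azide to an alkyne. Partner A is `N#Cc1ccc([N:9]=[N+:4]=[N-:5])cc1`, which bears N4, N5 and N9, and partner B is `[CH:3]#[C:1]C1CC1`, which bears C1 and C3. In partner A the azide chain runs N9, N4, N5: N9 is joined to the aryl ring, and N5 stands at the open end of the chain. In partner B a triple bond joins C1 and C3: C1 carries the cyclopropyl group, and C3 carries a hydrogen atom. Two bonds form, N9-C3 and N5-C1. The product has a five-membered ring of three nitrogen atoms and two carbon atoms, with the aryl ring on one nitrogen and the cyclopropyl group on one carbon.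

The forecaster reasoned that the alkyne would donate into this electron-poor azide. It reasoned, probably mistakenly, that the larger coefficient of the occupied alkyne orbital should sit on the more substituted carbon, C1; a donor such as cyclopropyl usually puts it on the terminal carbon, C3. The forecaster expected the N5-C1 contact to be the shorter of the two because of its premise about C1. The forecaster expected the cyclopropyl group on C1 to keep the difference between the two contacts small. The forecaster pictured both forming bonds as still long at the transition state. The forecaster reasoned that both partners would have to bend on the way to that point. The azide would lose its linearity, and the alkyne would bend at both ends. The forecaster expected the cyano group to ease the barrier against an aryl azide without that group. The forecaster inferred a value for the barrier from these two points. The forecaster judged the transition state central given the bending required.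

Energies come next, and energies are given in electronic energy at ωB97M-V/def2-TZVP//B3LYP-D3(BJ)/def2-SVP in the gas phase and a barrier is counted from the separated molecules, unless something else is named. For the step from end to end, the calculation sets a reaction energy that comes to -71.6 kcal/mol between the separate, relaxed molecules of the two sides, in electronic energy at ωB97M-V/def2-TZVP//B3LYP-D3(BJ)/def2-SVP in the gas phase. The cost of reaching the saddle point splits into three terms. The 19.1 kcal/mol of electronic energy to distort partner A, the 8.0 kcal/mol of electronic energy to distort partner B and the electronic interaction energy of -12.9 kcal/mol between them add up to the barrier of 14.2 kcal/mol in electronic energy above the separated molecules at B3LYP-D3(BJ)/def2-SVP in the gas phase. Of the two partners, the electronic distortion energy of partner A at B3LYP-D3(BJ)/def2-SVP in the gas phase, 19.1 kcal/mol, is larger than that of partner B, 8.0 kcal/mol. With the energy convention stated above, the computed climb is a 20.0 kcal/mol barrier above the separated molecules, in electronic energy at ωB97M-V/def2-TZVP//B3LYP-D3(BJ)/def2-SVP in the gas phase. The blind forecast of 19.0 kcal/mol for the barrier in electronic energy above the separated molecules at ωB97M-V/def2-TZVP//B3LYP-D3(BJ)/def2-SVP in the gas phase came out 1.0 kcal/mol too low, which counts as a hit.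

The geometry of the saddle point comes next. The optimised structure has N9-C3 measuring 2.23 Å at the transition state. The forecast of 2.27 Å for N9-C3 came out 0.04 Å too long, which counts as a hit. The other new contact appears as N5-C1 measuring 2.14 Å. The forecast of 2.18 Å for N5-C1 came out 0.04 Å too long, which counts as a hit. Side by side, N9-C3 at the transition state, 2.23 Å, is longer than N5-C1, 2.14 Å. For scale, the new ring has N9-C3 measuring 1.37 Å at the product end of the path and N5-C1 measuring 1.37 Å.

Bond orders offer a second gauge, and charges are IAO charges and bond orders are Wiberg bond orders in the IAO basis, at B3LYP-D3(BJ)/def2-SVP. The saddle point carries a bond order of 0.26 for N9-C3 at the transition state and a bond order of 0.31 for N5-C1. Within the partners, the same structure has a bond order of 2.12 for N4-N5 and a bond order of 2.49 for C3-C1. Progress along the path can be read from the forming bonds. N9-C3 has covered 21% of the way to its product bond order, and N5-C1 has covered 24% of the way to its product bond order. The two forming bonds have made 22% of their change in bond order on average. N5-C1 and N9-C3 are about equally far along at the transition state. The path runs in one stage. The blind forecast that the transition state would be central does not hold: the saddle point is early.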